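The reactant `CO[C:8](=[O:9])C[CH:6](N)[C:7](=O)[OH:4]` carries two carbonyl groups. C6 bears an amino group, a hydrogen, a methylene group and the carboxyl carbon C7. That methylene is the only atom between C6 and C8, the carbonyl carbon of the methyl ester, whose doubly bonded oxygen is O9. The acid proton H4 sits on O4, the hydroxyl oxygen of the carboxyl group.

Which bonds must change? The products are `CO[C:8]1([OH:9])C[CH:6]1N` and `O=[C:7]=[O:4]`. C6-C7 breaks and sets carbon dioxide free. C6-C8 forms, and with the methylene between these two carbons a ring of three atoms closes. O4-H4 breaks and O9-H4 forms, so the ester carbonyl oxygen ends as a hydroxyl group on the new ring. C8-O9 drops to a single bond, and C7-O4 rises to a double bond. The reacting atoms H4, O4, C7, C6, C8 and O9 make up a ring of six atoms at the transition state.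

What would one expect from the structures alone? The forecaster reasoned that nothing on C6 would spread out the negative charge left behind by the departing carbon dioxide. It reasoned that the ester group is one carbon away and should give no help of that kind. The forecaster thought that relief could come only from the ring closure and from the proton reaching O9, and that both should arrive late. The forecaster therefore expected C6-C7 to stretch before C6-C8 would shorten, with proton transfer and ring closure expected afterwards. The forecaster pictured a path in two stages with a late transition state. The forecaster also expected a very high barrier for such an unassisted loss of carbon dioxide joined to the closing of a small ring.

Two conventions come before the numbers. For the energies, energies are given in electronic energy at B3LYP-D3(BJ)/def2-SVP in the gas phase, unless something else is named, and a barrier is counted from the minimum at the reactant end of the path. For the bonds, by bond order is meant the Wiberg bond order in the IAO basis.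

Where do the four bonds stand at the start of the stretch? The things to look at are the proton between its two oxygens and the two bonds at C6: 1% into the stretch of the path in which the bonds change, the electronic energy at B3LYP-D3(BJ)/def2-SVP in the gas phase stands at 26.8 kcal/mol above the minimum at the reactant end of the path; C6-C8 is 2.26 Å long (bond order 0.04), O9-H4 is 1.66 Å long (0.10), C6-C7 is 1.68 Å long (0.85), O4-H4 is 0.98 Å long (0.75).

Next, look at the top of the path, again at the proton and then at C6 between C7 and C8: 50% into that stretch the energy stands at 61.8 kcal/mol; C6-C8 is 2.03 Å long (bond order 0.34), O9-H4 is 1.01 Å long (0.71), C6-C7 is 2.14 Å long (0.34), O4-H4 is 1.68 Å long (0.13). The proton thus moves earlier than the forecaster expected: it has already reached O9 while C6-C7 is still partly bonded.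

Where does the transition state lie? By the calculation, the transition state lies at 49% of the stretch of the path in which the bonds change. On its position: the blind forecast that the transition state would be late holds: judged by how far the bond changes have come, the transition state is late.

Do the bonds change one after the other? For the proton and the ring closure the calculation finds that along the path C6-C8 lags behind O9-H4. For the oxygen that gives the proton up, along the path C6-C8 lags behind O4-H4. On the two bonds at C6: the blind forecast that C6-C7 would change before C6-C8 along the path has the numbers leaning for it: they put C6-C7 ahead, though not by enough on every measure for a firm call. On the shape of the path: the forecast that the path would run in two stages does not hold: the path has a single stage.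

How high is the crossing? The calculation gives a 61.8 kcal/mol barrier in electronic energy above the minimum at the reactant end of the path at B3LYP-D3(BJ)/def2-SVP in the gas phase. On the same geometries, the second method gives a 65.3 kcal/mol barrier in electronic energy above the minimum at the reactant end of the path at ωB97M-V/def2-TZVP//B3LYP-D3(BJ)/def2-SVP in the gas phase. On the height: the blind forecast of 58.0 kcal/mol for the barrier in electronic energy above the minimum at the reactant end of the path at B3LYP-D3(BJ)/def2-SVP in the gas phase came out 3.8 kcal/mol too low.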